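The bonds to be made and broken go by the atom labels in this scheme: `[CH:2]#[N+:9][NH-:8].CC(=O)[C:5](C)=[CH2:6]>>CC(=O)[C@@:5]1(C)[CH:2]=[N:9][NH:8][CH2:6]1`. The step drawn here, read from left to right, is a 1,3-dipolar cycloaddition of a nitrile imine to an alkene. Two bonds have to be made: C2-C5 and N8-C6. Neither exists in the starting materials. No atom leaves and no link between two atoms is cut outright; what goes is bond order. C2-N9 is drawn as a triple bond on the left and as a double bond on the right. C5-C6 drops to a single bond. N9-N8 is drawn as a single bond on both sides.

The nitrile imine here is the bare parent, a chain of C2, N9 and N8. C2 carries one hydrogen and N9 carries the formal positive charge. N8 carries the formal negative charge and one hydrogen. Neither end bears any other substituent. The alkene partner is a ketone with its double bond attached to the carbonyl carbon. C5 carries a methyl group and an acetyl group, and C6 is the methylene end, with two hydrogens. The scheme joins the carbon end of the nitrile imine to the substituted alkene carbon C5, and its nitrogen end to C6. The carbon-oxygen double bond of the acetyl group is drawn the same on both sides.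

What is new in the product is a five-membered ring, running C5, C2, N9, N8, C6 and back to C5, with the formal charges gone. C5 now has four carbon neighbours, the methyl carbon, the acetyl carbon, C2 and C6, and it is drawn as a stereocentre of one configuration.

Electronic energies in the gas phase, barriers from the separated molecules; both levels on geometries from B3LYP-D3(BJ)/def2-SVP. -1.1 kcal/mol: by so much this step's barrier moves from M06-2X/def2-TZVP, 7.0 kcal/mol, to ωB97M-V/def2-TZVP, 5.9 kcal/mol. Of its class 173 steps are computed alike: for them that move has a median of -1.2 kcal/mol, and eight of ten lie between -1.7 kcal/mol and -0.7 kcal/mol: this step lies inside that span. The barrier at M06-2X/def2-TZVP with the class's median added came within 0.5 kcal/mol of the barrier at ωB97M-V/def2-TZVP in eight of ten or more of these steps: allow for as much on a next step of the class. For this step the sum is 5.8 kcal/mol and the barrier at ωB97M-V/def2-TZVP 5.9 kcal/mol: 0.1 kcal/mol apart, within the allowance; taken as it is, the barrier at M06-2X/def2-TZVP misses that at ωB97M-V/def2-TZVP by 1.1 kcal/mol; this step is itself among the 173 steps counted.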